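Which bonds have to be made and broken in `O=C1CC[N+:4](=[CH2:2])[N-:9]1.C[C:6]#[C:7]c1ccccc1Cl>>C[C:6]1=[C:7](c2ccccc2Cl)[CH2:2][N:4]2CCC(=O)[N:9]21`, and how high is the barrier of this step?

As drawn, from left to right, this step is a 1,3-dipolar cycloaddition of an azomethine imine to an alkyne.

Two bonds have to be made, C2-C7 and N9-C6, and no bond has to be broken outright. C2-N4 drops to a single bond, and C7-C6 passes from a triple bond to a double bond. The azomethine imine is `O=C1CC[N+:4](=[CH2:2])[N-:9]1`, a five-membered ring of N4, N9, a carbonyl carbon and two methylene carbons. N9 carries the formal negative charge and is bonded to N4 and to the carbonyl carbon. N4 carries the formal positive charge and bears, outside the ring, the carbon C2, joined to it by a double bond. C2 carries two hydrogens. The alkyne is `C[C:6]#[C:7]c1ccccc1Cl`. Of its two triple-bonded carbons, C6 bears a methyl group, and C7 bears a phenyl ring with a chlorine atom on the ring carbon next to the point of attachment. The new bonds pair C2 with the carbon that bears the aryl ring and N9 with the carbon that bears the methyl group. The product `C[C:6]1=[C:7](c2ccccc2Cl)[CH2:2][N:4]2CCC(=O)[N:9]21` has a new five-membered ring of C2, N4, N9, C6 and C7, fused to the original ring along the nitrogen-nitrogen bond. Its formal charges are gone: N4 and N9 are neutral nitrogens, each bonded to three atoms, C2 is a methylene group between N4 and C7, and C6 and C7 are the ends of the new ring's one double bond.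

In the steps of this class two molecules meet at the saddle point; either barrier is a height above the separated molecules; energies, harmonic frequencies and geometries are from B3LYP-D3(BJ)/def2-SVP, each gas ideal, 1 atm, 298.15 K. Zero-point energy, thermal enthalpy and entropy all change on the way up; the first two changes, and minus the temperature times the third, make the electronic barrier a free energy of activation. In electronic energy the barrier is 2.8 kcal/mol, in free energy 18.7 kcal/mol: this step's correction comes to +15.9 kcal/mol. Two molecules become one unit at the saddle point, so free motion turns into vibration: the entropy term alone comes to +15.1 kcal/mol. 392 steps counted for the class: a median correction of +13.9 kcal/mol, four in five between +12.7 kcal/mol and +15.4 kcal/mol; this step's correction lies over that range. The rule to carry over: electronic barrier plus 13.9 kcal/mol gives the barrier in free energy, within 1.5 kcal/mol for at least four in five counted steps. Here: 16.7 kcal/mol by the sum, 18.7 kcal/mol by the calculation: 2.0 kcal/mol apart, outside the margin.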